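`CC[N:2]=[N+:1]=[N-:7].N#Cc1cccc([C:3]#[CH:6])c1`

The bonds of this step change within a ring of five reacting atoms at the saddle point, N2, N1, N7, C6 and C3, and the reaction as drawn is `CC[N:2]=[N+:1]=[N-:7].N#Cc1cccc([C:3]#[CH:6])c1>>CC[n:2]1[n:1][n:7][cH:6][c:3]1-c1cccc(C#N)c1`. As drawn, from left to right, this step is a 1,3-dipolar cycloaddition of an azide to an alkyne. The azide is ethyl azide, `CC[N:2]=[N+:1]=[N-:7]`, a neutral molecule with an ethyl group on N2 and a chain of three nitrogens, in which the middle atom N1 carries a formal positive charge and the terminal atom N7 a formal negative charge. The alkyne, `[CH:6]#[C:3]c1cccc(C#N)c1`, is a neutral benzonitrile whose benzene ring carries an ethynyl group meta to the cyano group. Its triple bond joins C3, which bears the benzene ring, to the terminal atom C6, which bears a hydrogen. The azide contributes the three nitrogens N2, N1 and N7, and the alkyne contributes the two carbons C3 and C6. Two bonds form: N2-C3 joins the ethyl-bearing nitrogen to the aryl-bearing carbon, and N7-C6 joins the terminal nitrogen to the hydrogen-bearing carbon. N2-N1 drops to a single bond, and C3-C6 drops from a triple to a double bond. The product is a triazole, a five-membered ring with three adjacent nitrogens and no formal charges, in which N2 bears the ethyl group, C3 bears the cyanophenyl group and C6 bears the hydrogen. The two barriers are taken from the separated molecules; one level serves throughout, B3LYP-D3(BJ)/def2-SVP in the gas phase, for geometries and harmonic frequencies too; in this class two molecules meet at the saddle point. The energy that vibrations keep at absolute zero, the zero-point energy, differs between starting point and saddle point: that difference is added to the electronic barrier. The electronic barrier of this step, 12.3 kcal/mol, becomes 12.9 kcal/mol with zero-point energy: the correction amounts to +0.6 kcal/mol. +0.7 kcal/mol is the median correction over 177 of the class's steps, and +0.5 kcal/mol to +0.9 kcal/mol holds four in five of them; the step told here lies inside that range. With only the electronic barrier of a further step in hand: add 0.7 kcal/mol, keep 0.2 kcal/mol as margin; at least four of five counted steps lay inside. 12.3 kcal/mol plus 0.7 kcal/mol makes 13.0 kcal/mol; computed: 12.9 kcal/mol; the gap, 0.1 kcal/mol, lies inside the margin.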